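Notes to self on one step: `FC(F)(F)/[CH:1]=[CH:8]/[CH:6]=[CH2:4].c1cncc(C[CH:5]=[O:9])c1>>FC(F)(F)[C@@H:1]1[CH:8]=[CH:6][CH2:4][O:9][C@H:5]1Cc1cccnc1`. The forecaster thought that the two molecules would work against each other. It reasoned that the trifluoromethyl group on C1 would pull electron density from the diene, and that the aldehyde carbonyl would be only a modest electrophile with no acid present.

The step drawn here, read from left to right, is a hetero-Diels-Alder reaction of a diene with a heterodienophile. Partner A is `[CH2:4]=[CH:6]/[CH:8]=[CH:1]/C(F)(F)F`, which bears C1, C4, C6 and C8, and partner B is `[O:9]=[CH:5]Cc1cccnc1`, which bears C5 and O9. C1 and C8 share one double bond of partner A, and C6 and C4 share the other. C5 and O9 share the carbonyl of partner B, and C5 also bears the pyridylmethyl group. Two bonds form, C1-C5 and C4-O9, and a ring of six atoms closes with O9 in it. C8-C6 rises to a double bond, while C1-C8, C6-C4 and C5-O9 drop to a single bond.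

The forecaster argued that neither partner would be electron-rich, so the frontier-orbital match should be poor. It expected that poor match and the cost of bringing two molecules together to set the barrier. The forecaster reasoned that C1-C5 would form ahead of C4-O9, because the carbonyl carbon should be the electrophilic site and the oxygen should engage only as the ring closes. It expected C1-C5 to be the shorter of the two forming bonds at the transition state, with C4-O9 lagging. It guessed a distance for each of the two. The forecaster judged that the transition state would sit roughly midway along the path, since the reaction should be only mildly exergonic.

Now the calculation. Unless something else is named, an energy here is a free energy (low modes after Grimme, 1 M) at ωB97M-V/def2-TZVP on geometries from B3LYP-D3(BJ)/def2-SVP in the gas phase and a barrier is counted from the separated molecules. The path computed for this step runs through the exo saddle point, though the endo one is lower in energy. Start with what it costs to deform each partner: the electronic distortion energy of partner A at B3LYP-D3(BJ)/def2-SVP in the gas phase, 28.2 kcal/mol, is larger than that of partner B, 12.9 kcal/mol. The 28.2 kcal/mol of electronic energy to distort partner A, the 12.9 kcal/mol of electronic energy to distort partner B and the electronic interaction energy of -24.0 kcal/mol between them add up to the barrier of 17.1 kcal/mol in electronic energy above the separated molecules at B3LYP-D3(BJ)/def2-SVP in the gas phase. For the step itself, the calculation gives a 40.0 kcal/mol barrier above the separated molecules, in free energy (low modes after Grimme, 1 M) at ωB97M-V/def2-TZVP//B3LYP-D3(BJ)/def2-SVP in the gas phase. The blind forecast of 34.0 kcal/mol for the barrier in free energy (low modes after Grimme, 1 M) above the separated molecules at ωB97M-V/def2-TZVP//B3LYP-D3(BJ)/def2-SVP in the gas phase turned out 6.0 kcal/mol too low. The step closes with a reaction energy of -10.1 kcal/mol between the separate, relaxed molecules of the two sides, in free energy (low modes after Grimme, 1 M) at ωB97M-V/def2-TZVP//B3LYP-D3(BJ)/def2-SVP in the gas phase. Across the two partners, the gap from the HOMO of partner A to the LUMO of partner B at B3LYP-D3(BJ)/def2-SVP, 6.1 eV, is larger than the gap from the HOMO of partner B to the LUMO of partner A at B3LYP-D3(BJ)/def2-SVP, 5.2 eV.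

The saddle point carries a single imaginary frequency of 518i cm-1. Along the path the bonds change in one stage. Along the path C1-C5 and C4-O9 change together. The optimised structure has C1-C5 measuring 2.14 Å at the transition state. The forecast of 2.05 Å for C1-C5 turned out 0.09 Å too short, which counts as a hit. The other forming bond appears as C4-O9 measuring 1.97 Å. The forecast of 2.35 Å for C4-O9 turned out 0.38 Å too long. The guess that C1-C5 would be the shorter of the two forming bonds did not hold. For scale, the finished ring has C1-C5 measuring 1.55 Å at the product end of the path and C4-O9 measuring 1.41 Å.

How far have the bonds come? Charges are IAO charges and bond orders are Wiberg bond orders in the IAO basis, at B3LYP-D3(BJ)/def2-SVP. The forming bonds stand at a C1-C5 bond order of 0.42 at the transition state and a C4-O9 bond order of 0.39. On the diene side sit a C8-C6 bond order of 1.45, a C1-C8 bond order of 1.39 and a C6-C4 bond order of 1.43. Across the carbonyl stands a C5-O9 bond order of 1.45. C1-C5 has made 43% of its change in bond order, and C4-O9 has made 40% of its change in bond order. The two forming bonds have made 42% of their change in bond order on average. The blind forecast that the transition state would be central holds: this is a central transition state.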